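Question: for the fragmentation `C[CH:3]([CH2:2][CH:6]=O)[CH2:1]N>>C[CH:3]=[CH2:2].N[CH2:1][CH:6]=O`, how high is the barrier, how long are the changing bonds at the saddle point, and where on the path does the saddle point lie?

The forecaster thought at once of a four-centre exchange among C1, C6, C2 and C3. As drawn, the aldehyde carbon C6 is bonded to C2, and C1, which carries the amino group, is bonded to C3. In the products `[CH2:2]=[CH:3]C` and `N[CH2:1][CH:6]=O`, C6 is bonded to C1. The bond C1-C6 forms, the bond C3-C1 breaks, the bond C2-C6 breaks, and C3-C2 rises to a double bond. The reacting atoms form a ring of four atoms at the transition state.

The forecaster reasoned that the amino group and the carbonyl oxygen would stay outside the reacting array, so that neither would open an allowed pericyclic route. It reasoned that the step would be a thermally forbidden exchange between two saturated carbon-carbon bonds. The forecaster argued that the orbital phases of the breaking and forming bonds would be mismatched, and that nothing in the ring would steady developing charge or radical character. The barrier was therefore expected to be very large. The forecaster thought that the carbonyl group might make C6 somewhat electrophilic, and that the amino group might push some electron density toward C1. It thought that the methyl group on C3 might steady the incipient alkene. These helps were expected to take only a small amount off the cost of an unsubstituted exchange. The forecaster judged the energy balance to be near thermoneutral or mildly positive, since one sigma bond and one pi bond would replace two sigma bonds. The transition state should then lie in the middle of the path. The forming bond C1-C6 and the breaking bond C2-C6 were expected to show alike, long partial-bond distances.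

Now the calculation, beginning with the geometry. The optimised saddle point has a single imaginary frequency of 842i cm-1. The new bond comes out with C1-C6 at 1.88 Å at the transition state, on the way to C1-C6 at 1.51 Å at the product end of the path. For this distance, the blind forecast of 2.10 Å for C1-C6 at the transition state is 0.22 Å longer than the calculated value. The bond from C6 to its old partner starts with C2-C6 at 1.51 Å at the reactant end of the path and has C2-C6 at 1.64 Å at the transition state. The forecast of 2.15 Å for C2-C6 is 0.51 Å longer than the calculated value. The remaining breaking bond goes from C3-C1 at 1.54 Å at the reactant end of the path to C3-C1 at 2.30 Å at the transition state, and C2-C6 at the transition state, 1.64 Å, is shorter than C3-C1, 2.30 Å.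

How far has each bond come? A word on the scheme: charges are IAO charges and bond orders are Wiberg bond orders in the IAO basis, at B3LYP-D3(BJ)/def2-SVP. In these terms C1-C6 has covered 59% of the way to its product bond order at the transition state, C3-C1 has covered 75% of the way to its product bond order and C2-C6 has covered 26% of the way to its product bond order. The bond that turns into the alkene shows a C3-C2 bond order of 1.17. As for the sequence, along the path C1-C6 changes before C2-C6, and along the path C3-C1 changes before C2-C6. The path runs in one stage. In the average, the three forming and breaking bonds have made 53% of their change in bond order on average at the transition state. On the place of the saddle point, the blind forecast that the transition state would be central holds: the saddle point is central.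

What remains is the energy. The convention: unless something else is named, an energy here is an electronic energy at M06-2X/def2-TZVP on geometries from B3LYP-D3(BJ)/def2-SVP in the gas phase, and a barrier is counted from the minimum at the reactant end of the path. The two ends of the path are separated by a 21.6 kcal/mol reaction energy in electronic energy between the minima at the two ends of the path at M06-2X/def2-TZVP//B3LYP-D3(BJ)/def2-SVP in the gas phase. At this level the step is further uphill than the near thermoneutral or mildly positive balance that the forecaster expected. On the geometry level itself the computation yields a barrier of 86.2 kcal/mol in electronic energy above the minimum at the reactant end of the path at B3LYP-D3(BJ)/def2-SVP in the gas phase. A second functional yields a barrier of 88.6 kcal/mol in electronic energy above the minimum at the reactant end of the path at ωB97M-V/def2-TZVP//B3LYP-D3(BJ)/def2-SVP in the gas phase. The value to be judged is a barrier of 87.8 kcal/mol in electronic energy above the minimum at the reactant end of the path at M06-2X/def2-TZVP//B3LYP-D3(BJ)/def2-SVP in the gas phase. Against it, the blind forecast of 72.0 kcal/mol for the barrier in electronic energy above the minimum at the reactant end of the path at M06-2X/def2-TZVP//B3LYP-D3(BJ)/def2-SVP in the gas phase lies 15.8 kcal/mol under the calculated value.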